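Question: follow the ring opening `O=[C:1]1[CH:7]=[C:2](O)[CH2:8]1>>O=[C:1]=[CH:7][C:2](O)=[CH2:8]` along its computed path and say where the transition state lies and how high the barrier is.

The bonds that change all lie in one ring of four carbon atoms: C1, C7, C2 and C8. In the reactant `O=[C:1]1[CH:7]=[C:2](O)[CH2:8]1` this ring is the whole skeleton. C1 is the carbonyl carbon. C7 carries one hydrogen and is drawn with a double bond to C2. C2 carries the hydroxyl group. C8 is the methylene carbon, and it joins C2 back to C1.

The product `O=[C:1]=[CH:7][C:2](O)=[CH2:8]` is an open chain. Reading the two drawings side by side gives the list of changes. C8-C1 breaks, and this is the only bond that is cut. C8-C2 rises to a double bond, so the methylene carbon becomes the end of an alkene. C2-C7 drops to a single bond. C1-C7 rises to a double bond, which leaves C1 doubly bonded to its oxygen on one side and to C7 on the other. No atom leaves the molecule and no new bond is made between atoms that were apart. The hydroxyl group stays on C2 throughout, and the carbonyl oxygen stays on C1.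

Three things are open. How long is C8-C1 at each end of the stretch in which the bonds change, and how much bond order does it keep there? Where on that stretch does the transition state lie? How high is the barrier?

Two conventions come in ahead of the numbers. For the energies, the level is B3LYP-D3(BJ)/def2-SVP in the gas phase and the energies are given in electronic energy, unless something else is named; a barrier is counted from the minimum at the reactant end of the path. For the bonding, charges are IAO charges and bond orders are Wiberg bond orders in the IAO basis.

The walk starts at the reactant end, and the thing to look at there is the bond between the methylene carbon and the carbonyl carbon. In the calculation, at 5% of the stretch of the path in which the bonds change the electronic energy at B3LYP-D3(BJ)/def2-SVP in the gas phase is 6.2 kcal/mol above the minimum at the reactant end of the path, with C8-C1 at 1.69 Å (bond order 0.83).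

Next to look for is the place where this bond stands midway between its two states. According to the computed bond orders, C8-C1 is half changed at 51% of the stretch of the path in which the bonds change.

The top of the path is the next stop. On the position, the transition state lies at 56% of that stretch. At that place the reacting atoms still form the ring of four, and at 56% of the stretch of the path in which the bonds change the electronic energy at B3LYP-D3(BJ)/def2-SVP in the gas phase is 21.5 kcal/mol above the minimum at the reactant end of the path, with C8-C1 at 2.14 Å (bond order 0.41). As a verdict on the position, judged by how far the bond changes have come, the transition state is central. As for the form of the profile, the path has a single stage.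

Beyond the top, the same pair of atoms is again the thing to watch, now at the product end of the stretch. The computed path shows that at 99% of the stretch of the path in which the bonds change the electronic energy at B3LYP-D3(BJ)/def2-SVP in the gas phase is 9.9 kcal/mol above the minimum at the reactant end of the path, with C8-C1 at 2.51 Å (bond order 0.10).

What remains is the height of the climb, which is the quantity the question asks for. The path's own level yields a barrier of 21.5 kcal/mol in electronic energy above the minimum at the reactant end of the path at B3LYP-D3(BJ)/def2-SVP in the gas phase. A single-point energy on the same geometries yields a barrier of 24.2 kcal/mol in electronic energy above the minimum at the reactant end of the path at ωB97M-V/def2-TZVP//B3LYP-D3(BJ)/def2-SVP in the gas phase.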